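`COC(OC)[CH2:5][CH2:1][O:4][CH:2]=[O:9]`

Both reactions keep the same core: a formate ester at the end of a two-carbon chain, and the same six reacting atoms, H5, C5, C1, O4, C2 and O9, which form a ring of six atoms at the transition state. Drawn for the dimethoxymethyl member: `COC(OC)[CH2:5][CH2:1][O:4][CH:2]=[O:9]>>COC(OC)[CH:5]=[CH2:1].[O:4]=[CH:2][OH:9]`. The formyl oxygen O9 picks up H5 from C5. H5-O9 forms, H5-C5 breaks and C1-O4 breaks. C5-C1 rises to a double bond, O4-C2 rises to a double bond and C2-O9 drops to a single bond. What leaves is an alkene and formic acid, `O=CO`.

The one thing that differs is the group on C5. Above it is dimethoxymethyl; in the other reaction, `COC(=O)c1ccc([CH2:5][CH2:1][O:4][CH:2]=[O:9])cc1>>COC(=O)c1ccc([CH:5]=[CH2:1])cc1.[O:4]=[CH:2][OH:9]`, it is 4-(methoxycarbonyl)phenyl. The change sits directly on a reacting atom: C5 is the carbon that gives up H5 and ends up in the C5-C1 double bond.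

Open questions. How high is the barrier with each group? With the group sitting right on C5, how does H5-C5 stand at each transition state? Which other bond keeps pace in each member? What charge do the two oxygens carry? Where does each reaction end?

Energies enter here: energies are given in electronic energy at ωB97M-V/def2-TZVP//B3LYP-D3(BJ)/def2-SVP in the gas phase, unless something else is named, and a barrier is counted from the reactant at its lowest located minimum. In the calculation, going from the 4-(methoxycarbonyl)phenyl member to the dimethoxymethyl member raises the barrier in electronic energy above the reactant at its lowest located minimum at ωB97M-V/def2-TZVP//B3LYP-D3(BJ)/def2-SVP in the gas phase by 1.7 kcal/mol, from 49.8 kcal/mol to 51.5 kcal/mol.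

Now each transition state, bond by bond. Bond orders are Wiberg bond orders in the IAO basis and charges are IAO charges, at B3LYP-D3(BJ)/def2-SVP. Start with H5-C5, the bond at the carbon that bears the group: at the transition state of the dimethoxymethyl member, C1-O4 and H5-C5 are about equally far along. Then H5-O9, at the oxygen end of the hydrogen transfer: C1-O4 and H5-O9 are about equally far along at the transition state of the 4-(methoxycarbonyl)phenyl member. As for the position along the path, the transition state is central in both members. Over the bond changes as a whole, the two members are about the same in the mean share of their change in bond order that the three forming and breaking bonds have made, the charge on H5, the charge on C5, the charge on C1 and the synchronicity, all at the transition state.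

That leaves O4 and O9, the two oxygens around C2. The calculation has a charge of -0.44 e on O4 at the transition state of the dimethoxymethyl member, beside a charge of -0.46 e on O9. For the other member it has a charge of -0.42 e on O4 at the transition state of the 4-(methoxycarbonyl)phenyl member, beside a charge of -0.44 e on O9.

Now the end of the step, alkene plus formic acid. As computed, the reaction energy in electronic energy between the separate, relaxed molecules of the two sides at ωB97M-V/def2-TZVP//B3LYP-D3(BJ)/def2-SVP in the gas phase for the dimethoxymethyl member, 18.7 kcal/mol, is higher than that for the 4-(methoxycarbonyl)phenyl member, 16.2 kcal/mol.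

The calculation also has a second pair of barriers: the barrier in electronic energy above the reactant at its lowest located minimum at B3LYP-D3(BJ)/def2-SVP in the gas phase for the dimethoxymethyl member, 47.6 kcal/mol, is higher than that for the 4-(methoxycarbonyl)phenyl member, 45.1 kcal/mol.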